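In `C[C@@:5](c1cccc(F)c1)([CH2:1][CH:9]=[CH2:6])[CH:4]=[CH2:7]>>C/[C:5](c1cccc(F)c1)=[CH:4]/[CH2:7][CH2:6][CH:9]=[CH2:1]`, C5 is a quaternary carbon that bears a methyl group and a fluorophenyl group. C5 is also bonded to C1, a methylene carbon, and to C4, a vinyl carbon. C1 is joined to C9, and C9 is double-bonded to C6, while C4 is double-bonded to C7. C6 and C7 are unsubstituted methylene ends. Reading the two sides of the reaction, C6-C7 forms and C1-C5 breaks. C9-C1 rises to a double bond, and C5-C4 rises to a double bond. C6-C9 drops to a single bond, and C4-C7 drops to a single bond.

As drawn, from left to right, this step is a Cope rearrangement.

The forecaster reasoned that C1-C5 would be stretched at the saddle point and that C5 would take on allylic-radical character. It reasoned that the fluorophenyl group on C5 would delocalize this character and lower the barrier. The methyl group should help in the same way. It reasoned that nothing would assist bond formation at C6-C7. The forecaster judged that the boat would suffer from eclipsing of the two allyl units. The forecaster expected the product to lie below the reactant because its trisubstituted double bond would be conjugated with the ring.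

For what follows, unless something else is named, barriers are counted from the reactant at its lowest located minimum and given in electronic energy, in the gas phase, at ωB97M-V/def2-TZVP//B3LYP-D3(BJ)/def2-SVP. For the boat transition state the calculation gives a barrier that comes to 47.2 kcal/mol in electronic energy above the reactant at its lowest located minimum at ωB97M-V/def2-TZVP//B3LYP-D3(BJ)/def2-SVP in the gas phase. The blind forecast of 34.0 kcal/mol for the barrier in electronic energy above the reactant at its lowest located minimum at ωB97M-V/def2-TZVP//B3LYP-D3(BJ)/def2-SVP in the gas phase lies 13.2 kcal/mol under the calculated value.

Zero-point energy is the vibrational energy that a molecule retains even in its lowest vibrational state. With this term the step has a barrier that comes to 45.7 kcal/mol in electronic energy with zero-point energy above the reactant at its lowest located minimum at ωB97M-V/def2-TZVP//B3LYP-D3(BJ)/def2-SVP in the gas phase. The barrier, counted from the reactant at its lowest located minimum, falls by 1.5 kcal/mol when electronic energy with zero-point energy takes the place of electronic energy at B3LYP-D3(BJ)/def2-SVP in the gas phase. Enthalpy brings a barrier that comes to 45.4 kcal/mol in enthalpy above the reactant at its lowest located minimum at ωB97M-V/def2-TZVP//B3LYP-D3(BJ)/def2-SVP in the gas phase. The barrier, counted from the reactant at its lowest located minimum, falls by 1.8 kcal/mol when enthalpy takes the place of electronic energy at B3LYP-D3(BJ)/def2-SVP in the gas phase. Free energy comes next, with a barrier that comes to 46.6 kcal/mol in free energy (harmonic, 1 atm) above the reactant at its lowest located minimum at ωB97M-V/def2-TZVP//B3LYP-D3(BJ)/def2-SVP in the gas phase. The barrier, counted from the reactant at its lowest located minimum, moves by 0.6 kcal/mol when free energy (harmonic, 1 atm) takes the place of electronic energy at B3LYP-D3(BJ)/def2-SVP in the gas phase: the two values count as about the same. The treatment of low modes brings a barrier that comes to 46.2 kcal/mol in free energy (low modes after Grimme, 1 atm) above the reactant at its lowest located minimum at ωB97M-V/def2-TZVP//B3LYP-D3(BJ)/def2-SVP in the gas phase. A change of standard state then brings a barrier that comes to 46.6 kcal/mol in free energy (harmonic, 1 M) above the reactant at its lowest located minimum at ωB97M-V/def2-TZVP//B3LYP-D3(BJ)/def2-SVP in the gas phase, and the treatment of low modes under that state brings a barrier that comes to 46.2 kcal/mol in free energy (low modes after Grimme, 1 M) above the reactant at its lowest located minimum at ωB97M-V/def2-TZVP//B3LYP-D3(BJ)/def2-SVP in the gas phase.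

The same structures can also be carried to other levels of theory. On the geometries optimised at B3LYP-D3(BJ)/def2-SVP, the saddle point's and those of the minima on both sides, the barrier in electronic energy above the reactant at its lowest located minimum in the gas phase comes to 37.6 kcal/mol at B3LYP-D3(BJ)/def2-SVP, 44.9 kcal/mol at M06-2X/6-311+G(d,p), 45.0 kcal/mol at M06-2X/6-31G(d) and 47.2 kcal/mol at ωB97M-V/def2-TZVP. Taken level by level, in electronic energy in the gas phase, the change from B3LYP-D3(BJ)/def2-SVP to M06-2X/6-311+G(d,p)//B3LYP-D3(BJ)/def2-SVP raises the barrier, counted from the reactant at its lowest located minimum, by 7.3 kcal/mol. Likewise, in electronic energy in the gas phase, the change from B3LYP-D3(BJ)/def2-SVP to M06-2X/6-31G(d)//B3LYP-D3(BJ)/def2-SVP raises the barrier, counted from the reactant at its lowest located minimum, by 7.4 kcal/mol.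

The path ends in a -5.5 kcal/mol reaction energy in electronic energy between the minima at the two ends of the path at ωB97M-V/def2-TZVP//B3LYP-D3(BJ)/def2-SVP in the gas phase. The calculation also finds a -7.3 kcal/mol reaction energy in electronic energy between the minima at the two ends of the path at B3LYP-D3(BJ)/def2-SVP in the gas phase. The step has a -3.8 kcal/mol reaction energy in electronic energy between the reactant and the product, each at its lowest located minimum at ωB97M-V/def2-TZVP//B3LYP-D3(BJ)/def2-SVP in the gas phase. The blind forecast of -10.0 kcal/mol for the reaction energy in electronic energy between the reactant and the product, each at its lowest located minimum at ωB97M-V/def2-TZVP//B3LYP-D3(BJ)/def2-SVP in the gas phase lies 6.2 kcal/mol under the calculated value.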